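At the reactant end of the path, before any bond has started to change, there is one open-chain molecule and no ring. The step as drawn is `CCC/[N:5]=[C:2](\C)[N:1]=[N+:9]=[N-:3]>>CCC[n:5]1[c:2](C)[n:1][n:9][n:3]1`. As drawn, from left to right, this step is an azide-tetrazole ring closure. The reactant, `CCC/[N:5]=[C:2](\C)[N:1]=[N+:9]=[N-:3]`, is built around C2. This carbon carries a methyl group, a double bond to N5 and a single bond to N1. N5 carries the propyl group, attached through its methylene end, and no other substituent. N1 is the nitrogen through which the azide group is attached to C2, and the three nitrogens of that group run in the order N1, N9, N3. N9 is drawn with a formal positive charge and the terminal N3 with a formal negative charge. Five atoms thus form an open chain, N5, C2, N1, N9, N3, with N5 at one end and N3 at the other. Of these five, N5 bears the propyl group and C2, next to it, bears the methyl group, while N1, N9 and N3 bear no substituent. The product, `CCC[n:5]1[c:2](C)[n:1][n:9][n:3]1`, is a tetrazole, a five-membered ring of four nitrogens and one carbon, drawn without formal charges. The one bond that forms is N5-N3, and it closes the ring between the two ends of the chain. No bond breaks as drawn, and every atom of the chain stays attached to its neighbours. C2-N1, a single bond in the reactant, gains double-bond character in the ring. N5-C2, a double bond in the reactant, drops to a single bond in the ring. N1-N9 likewise drops from a double bond to a single bond, while N9-N3 is drawn as a double bond in the reactant and is a ring bond in the product. The propyl group stays on N5 and the methyl group stays on C2, so the two groups stand on neighbouring ring atoms in the tetrazole. How far a bond has come means the share that it has made of its change in Wiberg bond order between the path's two ends; energies are electronic, at B3LYP-D3(BJ)/def2-SVP, in the gas phase, counted from the minimum at the reactant end of the path. This step's barrier is 13.3 kcal/mol and its reaction energy -17.7 kcal/mol. The saddle point has N5-N3 at 2.19 Å (bond order 0.32). There the forming bond has come 23% of its way; in its class, 382 steps computed alike, the median is 36% and eight of ten lie between 23% and 39%: this step lies at the lower edge of that span, within a point of its end. These steps split at their median reaction energy, +0.9 kcal/mol: the half with the lower reaction energies has its saddle points at a median of 25%, the other half at 38%: in this class the bonds have come less far at the saddle points of the steps with the lower reaction energies; this step is of the half with the lower reaction energies. Beside two other classes computed alike, from the most downhill on, each with its median reaction energy and the median of how far the bonds have come at its saddle points: 274 steps of the kind a retro-Diels-Alder loss of dinitrogen from a 3,6-dihydropyridazine to a diene: -31.5 kcal/mol, 38%; 162 steps of the kind a [3,3]-sigmatropic rearrangement of an allylic cyanate or thiocyanate to an isocyanate or isothiocyanate: -29.8 kcal/mol, 38%; this step's own class, 382 steps: +0.9 kcal/mol, 36%. On a next step of this step's class allow for 13 points to either side of the class's median: eight of ten or more of its steps lie within that; less far the lower that next step's reaction energy. At the more reliable ωB97M-V/def2-TZVP the median reaction energy for this step's class would be about -5 kcal/mol in place of +0.9 kcal/mol, so over half of the steps counted for it are downhill, not uphill.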